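`Fc1cccc([C:4]#[N+:1][O-:6])c1.C[C:8]#[C:2]Br`

Let us begin with what sits on the reacting atoms. On one side, C4 bears a phenyl ring with a fluorine in the meta position, and N1 links C4 to O6. On the other side, C2 bears a bromine and C8 bears a methyl group, with a triple bond between those two carbons. On the board, that gives us `Fc1cccc([C:4]#[N+:1][O-:6])c1.C[C:8]#[C:2]Br>>C[c:8]1[o:6][n:1][c:4](-c2cccc(F)c2)[c:2]1Br`.

As drawn, from left to right, this step is a 1,3-dipolar cycloaddition of a nitrile oxide to an alkyne.

The bonds C4-C2 and O6-C8 form in the same step. The new ring holds five atoms: C4, C2, C8, O6 and N1.

What should the climb look like from these structures alone? The forecaster reasoned that the aryl group on C4 should slightly raise the barrier. It reasoned that the meta fluorine should help somewhat by making the dipole a little more electrophilic. The forecaster thought the methyl group should deactivate the alkyne somewhat. It argued that the bromine should polarize the triple bond and should stabilize negative character at C2. For the overall change, the forecaster expected a strongly exothermic step. It reasoned that two pi bonds should be traded for two new sigma bonds, and that the product ring should bring extra stabilization.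

Now we need a scale for the energies. Energies are given in electronic energy at ωB97M-V/def2-TZVP//B3LYP-D3(BJ)/def2-SVP in the gas phase and a barrier is counted from the separated molecules, unless something else is named.

For the climb to the saddle point, the calculation arrives at a 15.6 kcal/mol barrier at ωB97M-V/def2-TZVP//B3LYP-D3(BJ)/def2-SVP in the gas phase, in electronic energy, above the separated molecules. The blind forecast of 14.0 kcal/mol for the barrier in electronic energy above the separated molecules at ωB97M-V/def2-TZVP//B3LYP-D3(BJ)/def2-SVP in the gas phase came out 1.6 kcal/mol too low, which counts as a hit.

Let us keep the structures and change the level. With the saddle point and the minima on both sides kept as optimised at B3LYP-D3(BJ)/def2-SVP, the barrier in electronic energy above the separated molecules in the gas phase comes to 11.9 kcal/mol at B3LYP-D3(BJ)/def2-SVP, 19.5 kcal/mol at M06-2X/def2-TZVP, 14.6 kcal/mol at PBE0-D3(BJ)/def2-TZVP, 18.7 kcal/mol at ωB97X-D/def2-TZVP and 15.6 kcal/mol at ωB97M-V/def2-TZVP.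

We can take the shifts one at a time. Set against B3LYP-D3(BJ)/def2-SVP, M06-2X/def2-TZVP//B3LYP-D3(BJ)/def2-SVP raises the barrier, counted from the separated molecules, by 7.6 kcal/mol; both barriers are in electronic energy in the gas phase. Next, set against B3LYP-D3(BJ)/def2-SVP, PBE0-D3(BJ)/def2-TZVP//B3LYP-D3(BJ)/def2-SVP raises the barrier, counted from the separated molecules, by 2.7 kcal/mol; both barriers are in electronic energy in the gas phase. Then, set against B3LYP-D3(BJ)/def2-SVP, ωB97X-D/def2-TZVP//B3LYP-D3(BJ)/def2-SVP raises the barrier, counted from the separated molecules, by 6.8 kcal/mol; both barriers are in electronic energy in the gas phase.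

Solvent goes on the board last. Going from the gas phase to a conductor-like polarizable continuum model of acetonitrile at B3LYP-D3(BJ)/def2-SVP, in electronic energy, raises the barrier, counted from the separated molecules, by 2.0 kcal/mol. Alongside it, going from the gas phase to the SMD (solvation model based on density) continuum model of acetonitrile at B3LYP-D3(BJ)/def2-SVP, in electronic energy, raises the barrier, counted from the separated molecules, by 2.0 kcal/mol. We turn now to the other solvent. Going from the gas phase to a conductor-like polarizable continuum model of toluene at B3LYP-D3(BJ)/def2-SVP, in electronic energy, raises the barrier, counted from the separated molecules, by 1.1 kcal/mol. Beside that, going from the gas phase to the SMD (solvation model based on density) continuum model of toluene at B3LYP-D3(BJ)/def2-SVP, in electronic energy, raises the barrier, counted from the separated molecules, by 1.8 kcal/mol.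

Where does the step lead?

The step ends in a -87.8 kcal/mol reaction energy at ωB97M-V/def2-TZVP//B3LYP-D3(BJ)/def2-SVP in the gas phase, in electronic energy, between the separate, relaxed molecules of the two sides. The blind forecast of -65.0 kcal/mol for the reaction energy in electronic energy between the separate, relaxed molecules of the two sides at ωB97M-V/def2-TZVP//B3LYP-D3(BJ)/def2-SVP in the gas phase came out 22.8 kcal/mol too high. The path runs to a -82.4 kcal/mol reaction energy at ωB97M-V/def2-TZVP//B3LYP-D3(BJ)/def2-SVP in the gas phase, in electronic energy, between the minima at the two ends of the path. The calculation also has a -76.0 kcal/mol reaction energy at B3LYP-D3(BJ)/def2-SVP in the gas phase, in electronic energy, between the minima at the two ends of the path.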